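`COC[C@@H]1C[C@H:6]2[C:2](=O)[O:9][C@@H:5]1[CH:7]=[CH:8]2`

C5 carries the ring oxygen O9 and is bonded to the ring carbon that bears the methoxymethyl group. C6 carries the carbonyl carbon C2 and is bonded to a ring methylene carbon. O9 and C2 are bonded to each other, and C2 also bears a carbonyl oxygen. The C8-C7 double bond links the two bridgeheads: C7 sits on C5 and C8 sits on C6.

The step as drawn is `COC[C@@H]1C[C@H:6]2[C:2](=O)[O:9][C@@H:5]1[CH:7]=[CH:8]2>>O=[C:2]=[O:9].COC[C@@H]1C[CH:6]=[CH:8][CH:7]=[CH:5]1`.

The step drawn here, read from left to right, is a retro-Diels-Alder loss of carbon dioxide from the bicyclic adduct of a 2-pyrone and an alkene.

Two bonds break, C6-C2 and C5-O9. C8-C7 drops to a single bond, C6-C8 and C7-C5 each rise to a double bond, and O9-C2 rises to a double bond.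

The forecaster reasoned that the step would be thermally allowed and would pass through a single transition state with no intermediate. It reasoned that C5-O9 would be the more readily stretched bond, with the carbonyl at C2 taking up electron density from O9. The forecaster argued that C6-C2 would lack this help and would trail C5-O9. The forecaster reasoned that stable carbon dioxide and the conjugated diene would pull the transition state toward the reactant side, but it reasoned that both bonds would still need stretching. It concluded that the transition state would be central. The forecaster assumed that this loss of carbon dioxide would need heating yet stay accessible, and it guessed a height for the barrier from that.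

Unless the sentence names something else, read every energy as electronic energy at B3LYP-D3(BJ)/def2-SVP in the gas phase and every barrier as measured from the minimum at the reactant end of the path. Throughout, bond orders are Wiberg bond orders in the IAO basis.

Does the path stop at an intermediate? The blind forecast that the path would run in one stage holds: the path has a single stage.

Where do C5-O9 and C6-C2 stand on the way up? 27% of the way along the stretch of the path in which the bonds change, the electronic energy at B3LYP-D3(BJ)/def2-SVP in the gas phase lies 24.1 kcal/mol above the minimum at the reactant end of the path; C6-C2 measures 1.58 Å (bond order 0.86), C5-O9 measures 1.94 Å (0.59).

Where does the transition state lie? 52% of the stretch of the path in which the bonds change lies before the transition state. On the progress of the bond changes, the blind forecast that the transition state would be central holds: judged by how far the bond changes have come at the transition state, 54% on average (under 40% early, over 60% late), the transition state is central; the per cent of the stretch says where it lies on the way, which is another measure.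

Do C5-O9 and C6-C2 change together or one after the other? The blind forecast that C5-O9 would change before C6-C2 along the path holds: along the path C6-C2 lags behind C5-O9. Along the stretch itself, C5-O9 is half changed at 39% of the stretch of the path in which the bonds change, while C6-C2 is half changed at 60% of that stretch.

How high is the barrier? The calculation gives a 38.7 kcal/mol barrier in electronic energy above the minimum at the reactant end of the path at ωB97M-V/def2-TZVP//B3LYP-D3(BJ)/def2-SVP in the gas phase and, on the path itself, a 31.7 kcal/mol barrier in electronic energy above the minimum at the reactant end of the path at B3LYP-D3(BJ)/def2-SVP in the gas phase. The blind forecast of 32.0 kcal/mol for the barrier in electronic energy above the minimum at the reactant end of the path at B3LYP-D3(BJ)/def2-SVP in the gas phase came out 0.3 kcal/mol too high, which counts as a hit.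

What is left of C5-O9 and C6-C2 beyond the transition state? 77% of the way along the stretch of the path in which the bonds change, the electronic energy at B3LYP-D3(BJ)/def2-SVP in the gas phase lies 23.3 kcal/mol above the minimum at the reactant end of the path; C6-C2 measures 2.09 Å (bond order 0.25), C5-O9 measures 2.36 Å (0.07). At 77% of that stretch the path is not yet at its end: the energy there lies 31.2 kcal/mol above the minimum at the product end of the path. For the step as a whole, the calculation finds a -7.9 kcal/mol reaction energy in electronic energy between the minima at the two ends of the path at B3LYP-D3(BJ)/def2-SVP in the gas phase.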